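`COC(=O)C[NH2+:5][BH3-:6].C/[CH:1]=[N:7]/C`

A methylene group with an ester group stands on N5, and methyl groups stand on C1 and N7, in the step drawn as `COC(=O)C[NH2+:5][BH3-:6].C/[CH:1]=[N:7]/C>>COC(=O)C[NH:5][BH2:6].C[CH2:1][NH:7]C`. As drawn, from left to right, this step is a transfer of two hydrogens from an amine borane to an imine. In the amine borane, N5 and B6 are bonded to each other. N5 bears the formal positive charge, the methylene group and two hydrogens, H5 among them; B6 bears the formal negative charge and three hydrogens, H6 among them. In the imine, C1 bears one hydrogen and is doubly bonded to N7, which bears no hydrogen. The bonds H5-N5 and B6-H6 break. H5-N7 forms at the nitrogen of the imine and H6-C1 forms at its carbon, and C1-N7 drops to a single bond. Both products are neutral as drawn: N5 now bears one hydrogen and B6 two, while C1 bears two hydrogens and N7 one. In this class two molecules meet at the saddle point; level, geometries and harmonic frequencies: B3LYP-D3(BJ)/def2-SVP, gas phase; both barriers count from the separated molecules. The zero-point energy is the vibrational energy left at absolute zero; the saddle point's share less the starting point's is added to the electronic barrier. In electronic energy the barrier is 6.3 kcal/mol, with zero-point energy 4.5 kcal/mol: this step's correction comes to -1.8 kcal/mol. Over 78 counted steps of the class: a median correction of -1.3 kcal/mol, -1.9 kcal/mol to -0.8 kcal/mol for four in five; this step's correction lies inside that range. With only the electronic barrier of a further step in hand: take off 1.3 kcal/mol, keep 0.6 kcal/mol as margin; at least four of five counted steps lay inside. Applied here the rule yields 5.0 kcal/mol, the calculation 4.5 kcal/mol; that leaves 0.5 kcal/mol, which is inside the margin. B3LYP-D3(BJ)/def2-SVP puts this step's electronic barrier too low: on the same geometries ωB97M-V/def2-TZVP gives 14.3 kcal/mol.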